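Exam question: in the step `Br[c:6]1o[cH:2][cH:3][cH:1]1.O=C/[CH:7]=[CH:8]/C(F)(F)F>>O=C[C@@H:7]1[C@@:6]2(Br)O[C@H:2]([CH:3]=[CH:1]2)[C@H:8]1C(F)(F)F`, which bonds change between which labelled atoms, and how high is its barrier?

As drawn, from left to right, this step is a Diels-Alder reaction.

In the furan `Br[c:6]1o[cH:2][cH:3][cH:1]1`, the reacting atoms are the two ring carbons next to the ring oxygen: C6 bears a bromine atom and C2 bears a hydrogen. The ring double bonds are C6-C1 and C3-C2, and C6 and C2 are the ends of this diene. In the partner `O=C/[CH:7]=[CH:8]/C(F)(F)F`, the reacting double bond is C7-C8; C7 bears a formyl group and a hydrogen, and C8 bears a trifluoromethyl group and a hydrogen.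

Two bonds form: C6-C7 and C2-C8. C6-C1, C3-C2 and C7-C8 each drop to a single bond, and C1-C3 rises to a double bond. At the transition state the reacting atoms form a ring of six atoms, in the endo form with the formyl group s-cis.

The product `O=C[C@H:7]1[C@H:8](C(F)(F)F)[C@H:2]2[CH:3]=[CH:1][C@:6]1(Br)O2` is an oxygen-bridged bicycle: the ring oxygen spans C6 and C2 across a new all-carbon ring. C6 bears bromine, oxygen, C1 and C7; C2 bears hydrogen, oxygen, C3 and C8.

Both barriers count from the separated molecules, at B3LYP-D3(BJ)/def2-SVP in the gas phase, with geometries and harmonic frequencies of that level; in this class two molecules meet at the saddle point.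

A barrier with zero-point energy is the electronic barrier plus the change in the energy that vibrations retain at absolute zero.

For this step the calculation gives 9.2 kcal/mol in electronic energy and 10.4 kcal/mol with zero-point energy: its correction is +1.2 kcal/mol.

The class is counted over 3,922 steps: their median correction is +1.7 kcal/mol, and four in five of them fall between +1.3 kcal/mol and +2.1 kcal/mol; the step told here lies under that range.

The rule to carry over: electronic barrier plus 1.7 kcal/mol gives the barrier with zero-point energy, within 0.4 kcal/mol for at least four in five counted steps.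

Tried on this step: 9.2 kcal/mol and 1.7 kcal/mol add up to 10.9 kcal/mol; the calculation gives 10.4 kcal/mol: 0.5 kcal/mol off, outside the margin.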